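How can one saddle point have several barriers, and what exactly is being quoted when someone says "the barrier" of this step?

Start with the bonds to be made and broken in `C[B:1](C)[CH2:7]/[CH:8]=[CH:6]\c1ccc(Cl)cc1>>C[B:1](C)[C@@H:6](c1ccc(Cl)cc1)[CH:8]=[CH2:7]`: B1-C6 forms and B1-C7 breaks. Read the drawing outward from boron. B1 carries two methyl groups and is bonded to C7, a methylene end. C7 is joined to C8, and C8 is double-bonded to C6, the carbon that bears the chlorophenyl ring. On the right-hand side, B1 is bonded to C6. C7-C8 rises to a double bond, and C8-C6 drops to a single bond.

As drawn, from left to right, this step is a 1,3-borotropic shift of an allylboron compound.

One molecule goes in and one comes out, so no pair of partners enters the count. Your question still splits into three smaller ones. From which point is the climb counted? What becomes of the number when the level changes while the geometries stay as they are? And what does a surrounding medium do to it?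

We need a convention before any number appears. The level is ωB97M-V/def2-TZVP//B3LYP-D3(BJ)/def2-SVP in the gas phase and the energies are given in electronic energy, unless something else is named; a barrier is counted from the reactant at its lowest located minimum. On that convention, the saddle point of this step has a barrier in electronic energy above the reactant at its lowest located minimum at ωB97M-V/def2-TZVP//B3LYP-D3(BJ)/def2-SVP in the gas phase that comes to 14.0 kcal/mol.

Now for the starting point. The path has a starting point of its own, the minimum at its reactant end. Counted from there, the same saddle point has a barrier in electronic energy above the minimum at the reactant end of the path at ωB97M-V/def2-TZVP//B3LYP-D3(BJ)/def2-SVP in the gas phase that comes to 13.1 kcal/mol.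

Next, keep the geometries and change the level. The barrier in electronic energy above the reactant at its lowest located minimum in the gas phase, always with the saddle point and the minima on both sides as optimised at B3LYP-D3(BJ)/def2-SVP, comes to 16.8 kcal/mol at B3LYP-D3(BJ)/def2-SVP, 12.4 kcal/mol at M06-2X/6-311+G(d,p), 12.4 kcal/mol at M06-2X/def2-TZVP, 15.5 kcal/mol at ωB97X-D/def2-TZVP and 14.0 kcal/mol at ωB97M-V/def2-TZVP.

Each of these can also be set against the level of the geometries themselves. Take the pairs one at a time. In electronic energy in the gas phase, the change from B3LYP-D3(BJ)/def2-SVP to M06-2X/6-311+G(d,p)//B3LYP-D3(BJ)/def2-SVP lowers the barrier, counted from the reactant at its lowest located minimum, by 4.4 kcal/mol. The next pair is of the same kind: in electronic energy in the gas phase, the change from B3LYP-D3(BJ)/def2-SVP to M06-2X/def2-TZVP//B3LYP-D3(BJ)/def2-SVP lowers the barrier, counted from the reactant at its lowest located minimum, by 4.4 kcal/mol. The third pair completes the comparison: in electronic energy in the gas phase, the change from B3LYP-D3(BJ)/def2-SVP to ωB97X-D/def2-TZVP//B3LYP-D3(BJ)/def2-SVP lowers the barrier, counted from the reactant at its lowest located minimum, by 1.3 kcal/mol.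

The last question concerns the surrounding medium, and four continuum models address it. Going from the gas phase to a conductor-like polarizable continuum model of acetonitrile at B3LYP-D3(BJ)/def2-SVP, in electronic energy, moves the barrier, counted from the reactant at its lowest located minimum, by 0.3 kcal/mol, which counts as about the same. For the second model, going from the gas phase to the SMD (solvation model based on density) continuum model of acetonitrile at B3LYP-D3(BJ)/def2-SVP, in electronic energy, moves the barrier, counted from the reactant at its lowest located minimum, by 0.2 kcal/mol, which counts as about the same. For the third, going from the gas phase to a conductor-like polarizable continuum model of toluene at B3LYP-D3(BJ)/def2-SVP, in electronic energy, moves the barrier, counted from the reactant at its lowest located minimum, by 0.2 kcal/mol, which counts as about the same. For the fourth, going from the gas phase to the SMD (solvation model based on density) continuum model of toluene at B3LYP-D3(BJ)/def2-SVP, in electronic energy, moves the barrier, counted from the reactant at its lowest located minimum, by 0.4 kcal/mol, which counts as about the same.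

Where does the step lead?

The step has a reaction energy in electronic energy between the minima at the two ends of the path at B3LYP-D3(BJ)/def2-SVP in the gas phase that comes to 4.9 kcal/mol.

It also has a reaction energy in electronic energy between the minima at the two ends of the path at ωB97M-V/def2-TZVP//B3LYP-D3(BJ)/def2-SVP in the gas phase that comes to 3.3 kcal/mol.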